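`[CH:5]#[N+:9][O-:2].N#CC[N:4]=[CH2:1]`

The ring to watch has five atoms: C5, N9 and O2 from `C#[N+][O-]`, then N4 and C1 from `C=NCC#N`. The step as drawn is `[CH:5]#[N+:9][O-:2].N#CC[N:4]=[CH2:1]>>N#CC[N:4]1[CH:5]=[N:9][O:2][CH2:1]1`. As drawn, from left to right, this step is a 1,3-dipolar cycloaddition of a nitrile oxide to an imine.

Reading the structures: C5 carries one hydrogen and is triple-bonded to N9, which has the formal plus charge, while O2 has the formal minus. In the other partner, N4 is double-bonded to the methylene end C1, and its third bond goes to a carbon bearing the cyano group. C5-N4 forms and O2-C1 forms, which closes the ring. N4-C1 drops to a single bond. C5-N9 is drawn triple on the left and double on the right. The cyano group stays outside the ring and is drawn alike on both sides. The product carries no formal charges.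

Now the questions for later me. How high is this saddle point? When I write "the barrier", which number do I mean? How far does that number move with the kind of energy, with the method on fixed geometries, and with a solvent model?

Convention first: barriers are counted from the separated molecules; unless something else is named they are given in electronic energy, in the gas phase, at ωB97M-V/def2-TZVP//B3LYP-D3(BJ)/def2-SVP. On that footing, the calculation gives a 12.2 kcal/mol barrier in electronic energy above the separated molecules at ωB97M-V/def2-TZVP//B3LYP-D3(BJ)/def2-SVP in the gas phase.

Now step through the kinds of energy on the same saddle point. Next in line is a 13.8 kcal/mol barrier in electronic energy with zero-point energy above the separated molecules at ωB97M-V/def2-TZVP//B3LYP-D3(BJ)/def2-SVP in the gas phase. Then comes a 12.7 kcal/mol barrier in enthalpy above the separated molecules at ωB97M-V/def2-TZVP//B3LYP-D3(BJ)/def2-SVP in the gas phase.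

The free energy of activation is the Gibbs free energy of the saddle point minus that of the separated molecules, at a stated temperature and standard state.

The first entry of this kind is a 24.5 kcal/mol barrier in free energy (harmonic, 1 atm) above the separated molecules at ωB97M-V/def2-TZVP//B3LYP-D3(BJ)/def2-SVP in the gas phase. Treating the low modes differently yields a 24.8 kcal/mol barrier in free energy (low modes after Grimme, 1 atm) above the separated molecules at ωB97M-V/def2-TZVP//B3LYP-D3(BJ)/def2-SVP in the gas phase. Changing the standard state brings a 22.6 kcal/mol barrier in free energy (harmonic, 1 M) above the separated molecules at ωB97M-V/def2-TZVP//B3LYP-D3(BJ)/def2-SVP in the gas phase. With both changes, the entry is a 22.9 kcal/mol barrier in free energy (low modes after Grimme, 1 M) above the separated molecules at ωB97M-V/def2-TZVP//B3LYP-D3(BJ)/def2-SVP in the gas phase.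

Next, keep the geometries and swap the method. With the saddle point and the minima on both sides kept as optimised at B3LYP-D3(BJ)/def2-SVP, the barrier in electronic energy above the separated molecules in the gas phase comes to 8.4 kcal/mol at B3LYP-D3(BJ)/def2-SVP, 12.1 kcal/mol at B3LYP/6-31G(d), 12.5 kcal/mol at M06-2X/6-311+G(d,p), 11.7 kcal/mol at ωB97X-D/def2-SVP and 12.2 kcal/mol at ωB97M-V/def2-TZVP. Each method also has its shift against the one that made the geometries. Set against B3LYP-D3(BJ)/def2-SVP, B3LYP/6-31G(d)//B3LYP-D3(BJ)/def2-SVP raises the barrier, counted from the separated molecules, by 3.7 kcal/mol, both in electronic energy in the gas phase. Set against B3LYP-D3(BJ)/def2-SVP, M06-2X/6-311+G(d,p)//B3LYP-D3(BJ)/def2-SVP raises the barrier, counted from the separated molecules, by 4.1 kcal/mol, both in electronic energy in the gas phase. Set against B3LYP-D3(BJ)/def2-SVP, ωB97X-D/def2-SVP//B3LYP-D3(BJ)/def2-SVP raises the barrier, counted from the separated molecules, by 3.3 kcal/mol, both in electronic energy in the gas phase.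

Solvent models go last, all four as shifts. Going from the gas phase to the SMD (solvation model based on density) continuum model of toluene at B3LYP-D3(BJ)/def2-SVP, in electronic energy, moves the barrier, counted from the separated molecules, by 0.6 kcal/mol, which counts as about the same. Going from the gas phase to a conductor-like polarizable continuum model of toluene at B3LYP-D3(BJ)/def2-SVP, in electronic energy, raises the barrier, counted from the separated molecules, by 1.4 kcal/mol. Going from the gas phase to the SMD (solvation model based on density) continuum model of acetonitrile at B3LYP-D3(BJ)/def2-SVP, in electronic energy, raises the barrier, counted from the separated molecules, by 1.5 kcal/mol. Going from the gas phase to a conductor-like polarizable continuum model of acetonitrile at B3LYP-D3(BJ)/def2-SVP, in electronic energy, raises the barrier, counted from the separated molecules, by 2.8 kcal/mol.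

Last, where the step leads. The ring closure has a reaction energy in electronic energy between the minima at the two ends of the path at B3LYP-D3(BJ)/def2-SVP in the gas phase that comes to -31.4 kcal/mol. It also has a reaction energy in electronic energy between the minima at the two ends of the path at ωB97M-V/def2-TZVP//B3LYP-D3(BJ)/def2-SVP in the gas phase that comes to -37.1 kcal/mol.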